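`[cH:8]1[cH:3][n:2][n:9][cH:1][n:5]1.COC(=O)[C:10](OC(C)=O)=[CH2:4]`

Two bonds have to be made, C3-C4 and C1-C10, and none has to be broken outright in the reaction as drawn: `[cH:8]1[cH:3][n:2][n:9][cH:1][n:5]1.COC(=O)[C:10](OC(C)=O)=[CH2:4]>>COC(=O)[C@:10]1(OC(C)=O)[C@H:1]2[N:9]=[N:2][C@H:3]([CH:8]=[N:5]2)[CH2:4]1`. The step drawn here, read from left to right, is a Diels-Alder reaction of an azine with an alkene.

Reading from the left, the azine is `[cH:8]1[cH:3][n:2][n:9][cH:1][n:5]1`, a six-membered ring of three carbons and three nitrogens. Going round from C1, the ring runs through N9, N2, C3, C8 and N5, and then closes back on C1. Each of the three ring carbons carries one hydrogen. The alkene is `[CH2:4]=[C:10](OC(C)=O)C(=O)OC`. Its methylene end, C4, has two hydrogens and is double-bonded to C10. C10 has no hydrogen and carries two groups: an acetoxy group, attached through oxygen, and a methyl ester group, attached through its carbonyl carbon.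

The azine reacts across its ring, at C1 and C3, which stand opposite each other. C1 sits between two nitrogens, N9 and N5. C3 has one nitrogen neighbour, N2, and one carbon neighbour, C8. The pairing is set by the drawing: the bare methylene end C4 goes to C3, and C10, with both of its groups, goes to C1.

The bonds of the ring have to shift as well. N2-N9 rises to a double bond, and C8-N5 rises to a double bond. C3-N2, N9-C1, C8-C3 and C1-N5 each drop to a single bond. C4-C10 drops to a single bond too.

The product is `COC(=O)[C@@:10]1(OC(C)=O)[CH2:4][C@H:3]2[CH:8]=[N:5][C@@H:1]1[N:9]=[N:2]2`, a bridged cage. C1 and C3 are its bridgeheads, and three bridges of two atoms each join them: N9 and N2 with their double bond, N5 and C8 with theirs, and C10 and C4 with a single bond. C1 and C3 each keep their hydrogen, and C4 keeps its two. C10 now has four bonds, to C1, C4, the acetoxy oxygen and the ester carbon. C1, C3 and C10 are drawn as stereocentres. Every atom of both starting molecules is still present in this product.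

How far a bond has come means the share that it has made of its change in Wiberg bond order between the path's two ends; energies are electronic, at B3LYP-D3(BJ)/def2-SVP, in the gas phase, counted from the complex of the two partners. The step has a barrier of 27.9 kcal/mol and a reaction energy of +1.8 kcal/mol. At the saddle point C3-C4 measures 1.96 Å (bond order 0.51) and C1-C10 measures 2.29 Å (bond order 0.30). At the saddle point the two forming bonds have come 43% of their way on the mean; its class, 422 steps computed alike, has a median of 42%, with eight of ten from 39% to 45%: this step lies inside that span. Up to a reaction energy of -5.7 kcal/mol, their median, these steps make up the more downhill half, with saddle points at a median of 41%; the other half at 44%: in this class the bonds have come less far at the saddle points of the more downhill steps; this step is of the less downhill half. Its class beside two others computed alike, in the order of their median reaction energies; each gives that median and the median of how far the bonds have come at the saddle points: a 1,3-dipolar cycloaddition of a nitrile imine to an imine, 42 steps: -52.4 kcal/mol, 21%; a [4+2] cycloaddition of an alpha-oxoketene with a carbonyl compound to a 1,3-dioxin-4-one, 179 steps: -23.6 kcal/mol, 23%; this step's class, 422 steps: -5.7 kcal/mol, 42%. In this step's class the bonds have come within 3 points of the class's median in eight of ten or more of the steps: so much to allow for on a next step of the class; less far the more downhill that next step is. For steps of this kind the more reliable ωB97M-V/def2-TZVP puts the reaction energy about 6 kcal/mol lower than B3LYP-D3(BJ)/def2-SVP does, which would make it about -4 kcal/mol for this step. In electronic energy the step is therefore downhill, not uphill. At ωB97M-V/def2-TZVP the median reaction energy for this step's class would be about -12 kcal/mol in place of -5.7 kcal/mol.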